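The forecaster thought at once of a four-membered ring coming apart into two unsaturated fragments. The starting compound, `[H]/N=C(/C)[C:9]1=[C:4](N)[O:7][CH2:3]1`, holds a ring of four atoms, C3, C9, C4 and O7, with an amino group on C4 and an imine group on C9. In the step under discussion C3-C9 breaks and C4-O7 breaks, and the ring atoms are divided between `[O:7]=[CH2:3]` and `[H]/N=C(/C)[C:9]#[C:4]N`. C3-O7 rises to a double bond in one fragment, while the link between C4 and C9 is drawn triple in the other.

The forecaster reasoned that the amino group would take up positive character growing on C4 as the carbon-oxygen bond stretches, while O7 would become like an alkoxide. It reasoned that the imine group on C9 would accept electron density when the carbon-carbon bond gives up its pair. The forecaster therefore expected the carbon-oxygen bond to be long at the saddle point, and it expected the carbon-carbon bond to be stretched to a smaller degree and still to carry bonding. For the energy, the forecaster argued that the release of the ring and the push and pull of the two substituents should help the fragmentation. It reasoned that two sigma bonds would have to be largely broken before the new pi bonds are complete, and that charge separation would be costly where nothing surrounds the molecule. The forecaster pictured the barrier as a balance of these influences. With one ring bond expected to be almost gone and the other only partly so, the forecaster judged that the saddle point should lie midway along the overall coordinate.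

The geometry is the natural place to begin. For the carbon-carbon bond of the ring the calculation gives C3-C9 measuring 1.52 Å at the reactant end of the path and C3-C9 measuring 1.63 Å at the transition state. On this length, the forecast of 1.90 Å for C3-C9 is 0.27 Å longer than the calculated value. For the carbon-oxygen bond the calculation gives C4-O7 measuring 1.36 Å at the reactant end of the path and C4-O7 measuring 2.34 Å at the transition state. On this second length, the forecast of 2.05 Å for C4-O7 is 0.29 Å shorter than the calculated value. The saddle point is characterised by a single imaginary frequency of 769i cm-1, and of the stretching of the two breaking bonds in the imaginary mode, C4-O7 makes up 65%.

How far each bond has come is a question for the bond orders; the bond orders are of Wiberg's kind, in the IAO basis and the charges are IAO charges. The calculation finds that C4-O7 has made 92% of its change in bond order at the transition state, whereas C3-C9 has made 25% of its change in bond order. By the same analysis, the bond order of C3-C9 at the transition state, 0.75, is larger than that of C4-O7, 0.09. The two bonds that gain order within the fragments show a bond order of 1.29 for C3-O7 at the transition state and a bond order of 1.84 for C4-C9. According to the calculation, along the path the bonds change in one stage, with a synchronicity of 0.43 at the transition state. The average over the ring opening is stated in these terms: the two breaking bonds have made 58% of their change in bond order on average at the transition state. On the position of the saddle point along the coordinate, the blind forecast that the transition state would be central holds: the saddle point is central.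

The remaining question is the height of the climb. As a convention for what comes next, energies are given in electronic energy at B3LYP-D3(BJ)/def2-SVP in the gas phase, unless something else is named, and a barrier is counted from the minimum at the reactant end of the path. Between its end points the calculation gives a reaction energy in electronic energy between the minima at the two ends of the path at B3LYP-D3(BJ)/def2-SVP in the gas phase that comes to 25.6 kcal/mol. For the fragmentation itself the calculation gives a 66.1 kcal/mol barrier in electronic energy above the minimum at the reactant end of the path at B3LYP-D3(BJ)/def2-SVP in the gas phase. On this quantity, the blind forecast of 36.0 kcal/mol for the barrier in electronic energy above the minimum at the reactant end of the path at B3LYP-D3(BJ)/def2-SVP in the gas phase lies 30.1 kcal/mol under the calculated value.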